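`C[C:1](C)(C(=O)C(F)(F)F)[C:9](=O)[N:7]=[N+:4]=[N-:6]>>C[C:1](C)(C(=O)C(F)(F)F)[N:7]=[C:9]=O.[N:4]#[N:6]`

`CC(=O)[C:1](C)(C)[C:9](=O)[N:7]=[N+:4]=[N-:6]>>CC(=O)[C:1](C)(C)[N:7]=[C:9]=O.[N:4]#[N:6]`

One class holds both reactions shown: taken from left to right as drawn, either one is a Curtius rearrangement.

Both reactions share one core. The left-hand side is a single molecule in which the quaternary carbon C1 is bonded to the carbonyl carbon C9, and C9 bears the azide chain N7, N4, N6. The right-hand side is two molecules, an isocyanate and dinitrogen. In the isocyanate, C1 is bonded to N7, and N7 to C9; dinitrogen consists of N4 and N6. The bond changes are the same in the trifluoroacetyl member and the acetyl member. C1-N7 forms, while C1-C9 and N7-N4 break. C9-N7, single on the left-hand side, rises to a double bond, and N4-N6, double on the left-hand side, rises to a triple bond. The one group that is changed is the acyl group on C1: trifluoroacetyl in the trifluoroacetyl member, acetyl in the acetyl member. Its carbonyl carbon is bonded directly to C1 on both sides of each reaction. The group therefore sits on an atom whose bonds change. The atoms that differ, three fluorine atoms in the trifluoroacetyl member and three hydrogen atoms in the acetyl member, are further off, on the carbon bonded to that carbonyl carbon.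

Both reaction energies are defined alike: the difference between the separate, relaxed molecules of the two sides, with the left-hand side subtracted; lower means more negative or less positive, and a lower member is named only where the two differ by more than 1.0 kcal/mol; gas phase and electronic energy are common to the four reaction energies; the same structures, those optimised at B3LYP-D3(BJ)/def2-SVP, are used at both levels. Taken at M06-2X/def2-TZVP, the reaction energy is -53.2 kcal/mol in the trifluoroacetyl member's case and -55.2 kcal/mol in the acetyl member's, so that the acetyl member lies 2.0 kcal/mol lower. The trifluoroacetyl member's reaction energy at ωB97M-V/def2-TZVP amounts to -53.8 kcal/mol, the acetyl member's to -55.9 kcal/mol; the two differ by 2.1 kcal/mol, with the acetyl member the lower. On paper, the acetyl member's reaction forwards and the trifluoroacetyl member's backwards add up to an exchange, whose energy is the acetyl member's reaction energy less the trifluoroacetyl member's. From M06-2X/def2-TZVP to ωB97M-V/def2-TZVP, -0.6 kcal/mol is the shift of the trifluoroacetyl member's reaction energy and -0.7 kcal/mol that of the acetyl member's; with its sign, the difference is -2.0 kcal/mol before and -2.1 kcal/mol after the change, 0.1 kcal/mol apart. For this class the count runs over 297 pairs, which draw on 203 reactions: the median shift of a reaction energy is 0.2 kcal/mol in size, the median change of a difference 0.1 kcal/mol; eight in ten differences change by 0.3 kcal/mol or less; a lower member is named at M06-2X/def2-TZVP in 143 pairs; at ωB97M-V/def2-TZVP that member stays lower in 138, gives way in none, and the call is too close in 5; this pair was itself counted. In the case of one more pair from this class, the difference at M06-2X/def2-TZVP serves as the estimate at ωB97M-V/def2-TZVP, to within 0.3 kcal/mol eight times out of ten; the ranking is kept in 138 of 143 ranked pairs; the 0.1 kcal/mol of a difference compares with 0.2 kcal/mol for a reaction energy on its own: at least double; the counts compare one setting with the other and give no verdict on either level. Carried over unchanged, this pair's difference would be off by 0.1 kcal/mol, within the 0.3 kcal/mol allowed; and the acetyl member keeps the lower reaction energy from M06-2X/def2-TZVP to ωB97M-V/def2-TZVP.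

How often such an estimate holds was counted on some computed cases of the class; for further cases it may hold less often.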